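I take the step as drawn: `C1([C:9]([O-:4])=O)[C@@H](OCC=1C=C)c1ccc(OC)c(c1)OC.[CH3:1][Br:6]>>O(c1c(OC)cc([C@H]2C(=C(CO2)C=C)[C:9](=O)[O:4][CH3:1])cc1)C.[Br-:6]`. Two bonds are at stake. O4-C1 has to form and C1-Br6 has to break. In kind, the step is an SN2 attack on an alkyl halide by a carboxylate. On the left, O4 carries the negative charge of the carboxylate, and C1 is the methyl carbon of the bromomethane. On the right, O4 is the ester oxygen, bonded to C9 and C1, and Br6 stands alone as bromide. The five-membered ring, the vinyl group and the dimethoxyphenyl group are drawn the same on both sides.

I want the height of the saddle point between these two pictures. How high is it? Does the number stay put when I change the kind of energy? And what happens when I move the zero?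

I fix my terms now: gas-phase electronic energy is meant, measured from the isolated molecules, save where noted. The neural network potential OrbMol v2 provided both geometries and energies.

Now the first number. This step carries a barrier that comes to 3.8 kcal/mol above the isolated molecules, in electronic energy. The path started from one starting conformer.

Next I go from the bare electronic energy to free energy. The low modes need a word here. Treating them after Grimme places each vibration's entropy between that of a harmonic oscillator and that of a free rotor, the softer vibrations closer to the rotor, while zero-point energy and enthalpy stay harmonic. Free energy (low modes treated after Grimme, 298 K, 1 atm) in place of electronic energy raises the barrier counted from the separate molecules by 11.3 kcal/mol. I write down a barrier that comes to 15.1 kcal/mol above the separate molecules, in free energy.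

Now I move the zero. The electronic barrier is 9.7 kcal/mol higher from the complex of the two partners than from the isolated molecules. For the step I note a barrier that comes to 13.5 kcal/mol above the two partners' complex, in electronic energy. I change the kind of energy again and note a barrier that comes to 14.5 kcal/mol above the partners' complex, in free energy. The potential approximates ωB97M-V with def2-TZVPD.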